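Let us put the whole thing on the board and look at it for a while: `Cl[C:7]1=[CH:3]C[CH:2]=[CH:9]1.C[CH:4]=[S:1]>>C[C@@H:4]1[C@@H:2]2C[C@@H:3]([C:7](Cl)=[CH:9]2)[S:1]1`. Partner A is `Cl[C:7]1=[CH:3]C[CH:2]=[CH:9]1`, which bears C2, C3, C7 and C9, and partner B is `C[CH:4]=[S:1]`, which bears S1 and C4. Partner A is a five-membered ring. Its chlorine sits on C7, one of the two inner carbons of the diene unit, and C7 is bonded directly to C3. At the other end of the unit, C2 bears hydrogen and no other group, and its neighbour C9 bears hydrogen too. The ring methylene links C2 and C3. In partner B, a methyl group and a hydrogen sit on C4, and S1 carries no further group.

As drawn, from left to right, this step is a hetero-Diels-Alder reaction of a diene with a thiocarbonyl compound.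

Now we count what has to change. Two bonds form, C2-C4 and C3-S1. C9-C7 rises to a double bond, while C2-C9, C7-C3 and C4-S1 each drop to a single bond. So our questions are these. How many stages does the path have? Which new bond has come further at the saddle point? Which partner gives electrons, and what does each partner pay to get into shape?

We take the exo transition state, where the reacting atoms form a ring of six atoms. The computed structure has a single imaginary frequency of 353i cm-1, and we read C2-C4 at 2.25 Å and C3-S1 at 2.54 Å at the transition state. For comparison, the same two contacts end as C2-C4 at 1.57 Å at the product end of the path and C3-S1 at 1.88 Å.

The charges are IAO charges and the bond orders are of Wiberg's kind, in the IAO basis, at B3LYP-D3(BJ)/def2-SVP. With that measure in hand, how far has each new bond come? At the saddle point we find C2-C4 with a bond order of 0.35 at the transition state and C3-S1 with a bond order of 0.31. C2-C4 stands at 35% of its change in bond order, and C3-S1 stands at 32% of its change in bond order. C2-C4 and C3-S1 are about equally far along at the transition state. What of the bonds already present? There we have C9-C7 with a bond order of 1.33 at the transition state and C4-S1 with a bond order of 1.51. Where on the way from reactants to product are we? This is an early transition state, and the path runs in one stage.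

Which way do the electrons go? Let us begin with the frontier orbitals: the gap from the HOMO of partner B to the LUMO of partner A at B3LYP-D3(BJ)/def2-SVP, 5.1 eV, is larger than the gap from the HOMO of partner A to the LUMO of partner B at B3LYP-D3(BJ)/def2-SVP, 4.1 eV. On partner B, we set a charge of -0.04 e on S1 at the reactant end of the path beside a charge of -0.09 e on S1 at the transition state. On partner A, we set a charge of -0.16 e on C3 at the reactant end of the path beside a charge of -0.12 e on C3 at the transition state.

How high is the climb? The level is PBE0-D3(BJ)/def2-TZVP//B3LYP-D3(BJ)/def2-SVP in the gas phase, the energies are given in electronic energy and a barrier is counted from the separated molecules, unless something else is named. The calculation gives a 2.7 kcal/mol barrier above the separated molecules, in electronic energy at PBE0-D3(BJ)/def2-TZVP//B3LYP-D3(BJ)/def2-SVP in the gas phase. What does each partner pay to reach its shape at the saddle point? Here, the electronic distortion energy of partner A at B3LYP-D3(BJ)/def2-SVP in the gas phase, 11.9 kcal/mol, is larger than that of partner B, 6.7 kcal/mol. The 11.9 kcal/mol of electronic energy to distort partner A, the 6.7 kcal/mol of electronic energy to distort partner B and the electronic interaction energy of -16.2 kcal/mol between them add up to the barrier of 2.4 kcal/mol in electronic energy above the separated molecules at B3LYP-D3(BJ)/def2-SVP in the gas phase.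

Where does the step end? It closes with a reaction energy that comes to -35.6 kcal/mol between the separate, relaxed molecules of the two sides, in electronic energy at PBE0-D3(BJ)/def2-TZVP//B3LYP-D3(BJ)/def2-SVP in the gas phase.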